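We start with what the forecaster has on the board: the drawn structures, the bonds that change, the level and the medium. It has no energy, no distance and no charge from the calculation. On the board stands `Cl[C:9]([CH:8]=[CH2:3])=[CH2:5].O=C[C:7](F)=[CH2:6]>>O=C[C@@:7]1(F)[CH2:5][C:9](Cl)=[CH:8][CH2:3][CH2:6]1`. As drawn, from left to right, this step is a Diels-Alder reaction. Partner A is `[CH2:3]=[CH:8][C:9](=[CH2:5])Cl`, which bears C3, C5, C8 and C9, and partner B is `[CH2:6]=[C:7](F)C=O`, which bears C6 and C7.

Let us read the drawing slowly. C3 and C5 are the two methylene ends of partner A, and chlorine stands on the inner carbon C9. In partner B, C6 is the methylene end, and C7 carries fluorine and the formyl group. Two bonds form, C3-C6 and C5-C7, and a six-membered ring closes. C3-C8, C9-C5 and C6-C7 drop to single bonds, and C8-C9 rises to a double bond.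

From here we follow the forecaster. The forecaster reasoned that the formyl group would pull electron density out of the C6-C7 double bond. It reasoned that C6 should then be the most electrophilic carbon. The forecaster assumed that fluorine would make C7 the less willing site for early bonding. It argued that C5-C7 would have to form at a carbon bearing two substituents. From that, C3-C6 should be considerably more advanced than C5-C7 at the transition state. Both forming bonds were expected to stay long. The forecaster expected the transition state to lie around the middle of the path. It judged that pairing C5 with C7 would be less well matched and would raise the barrier. It also expected the cost of bringing two molecules together to weigh on the free energy.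

We turn to the calculation. The path runs in one stage, and the saddle point carries a single imaginary frequency of 459i cm-1. The optimised structure has a C3-C6 distance of 2.06 Å at the transition state. The forecast of 2.15 Å for C3-C6 turned out 0.09 Å too long, which counts as a hit. For the other forming bond it has a C5-C7 distance of 2.52 Å. The forecast of 2.38 Å for C5-C7 turned out 0.14 Å too short, which counts as a hit. For scale, the ring in the product carries a C3-C6 distance of 1.54 Å at the product end of the path and a C5-C7 distance of 1.55 Å.

Distances are one measure, and electrons give us another. By bond order is meant the Wiberg bond order in the IAO basis, by charge the IAO charge, at B3LYP-D3(BJ)/def2-SVP. At the saddle point we find C3-C6 with a bond order of 0.46 at the transition state and C5-C7 with a bond order of 0.21. C3-C6 has covered 46% of the way to its product bond order, and C5-C7 has covered 22% of the way to its product bond order. On average the two forming bonds stand at 34% of their change in bond order. The blind forecast that the transition state would be central does not hold: this is an early transition state.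

What do the old bonds look like at that point? Within partner A we read C8-C9 with a bond order of 1.33 at the transition state, C3-C8 with a bond order of 1.45 and C9-C5 with a bond order of 1.55, and partner B has C6-C7 with a bond order of 1.42. On the sequence, along the path C3-C6 changes before C5-C7. Now the motion of the atoms: C3-C6 makes up 73% of the stretching of the two forming bonds in the imaginary mode, and C5-C7 makes up 27% of the stretching of the two forming bonds in the imaginary mode.

Which way do the electrons go between the partners? For the frontier orbitals, the gap from the HOMO of partner B to the LUMO of partner A at B3LYP-D3(BJ)/def2-SVP, 6.4 eV, is larger than the gap from the HOMO of partner A to the LUMO of partner B at B3LYP-D3(BJ)/def2-SVP, 4.4 eV. Partner A has given up 0.10 e of charge at the transition state, and partner B has taken up 0.10 e of charge at the transition state.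

That leaves the energies. Here the level is ωB97M-V/def2-TZVP//B3LYP-D3(BJ)/def2-SVP in the gas phase, energies are told in free energy (harmonic, 1 M) and a barrier is measured from the separated molecules, save where something else is named. For the step as a whole we have a reaction energy that comes to -33.9 kcal/mol between the separate, relaxed molecules of the two sides, in free energy (harmonic, 1 M) at ωB97M-V/def2-TZVP//B3LYP-D3(BJ)/def2-SVP in the gas phase. For the climb to the saddle point, the barrier in free energy (harmonic, 1 M) above the separated molecules in the gas phase, always with the saddle point and the minima on both sides as optimised at B3LYP-D3(BJ)/def2-SVP, comes to 23.2 kcal/mol at B3LYP-D3(BJ)/def2-SVP, 22.3 kcal/mol at B3LYP-D3(BJ)/6-31G(d), 29.3 kcal/mol at ωB97X-D/6-311+G(d,p), 30.9 kcal/mol at ωB97X-D/def2-TZVP and 30.7 kcal/mol at ωB97M-V/def2-TZVP. The blind forecast of 28.0 kcal/mol for the barrier in free energy (harmonic, 1 M) above the separated molecules at ωB97M-V/def2-TZVP//B3LYP-D3(BJ)/def2-SVP in the gas phase turned out 2.7 kcal/mol too low.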